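Bonds to make and break in `C(CC[N:5](C)[C@@H]1CCc2c(CC1)nccc2)c1ccccc1.[CH3:2][Br:3]>>C1Cc2c(cccn2)CC[C@H]1[N+:5](C)(CCCc1ccccc1)[CH3:2].[Br-:3]`: N5-C2 forms, C2-Br3 breaks. The change drawn is a displacement of halide from an alkyl halide by a tertiary amine. In the reactants N5 carries three carbon groups: a methyl group, a chain of three methylene carbons ending in a phenyl ring, and a ring carbon of the fused ring system. In the products N5 carries four carbon groups and a formal positive charge, with C2 as the new methyl group, and Br3 is a bromide ion. Two neutral molecules on the left, a cation and an anion on the right.

What is open? How high is the barrier of this step? And which number do I mean by that: what happens to it when the kind of energy changes, and what happens when the zero of the count moves?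

Convention for these notes: barriers start from the separate molecules, in gas-phase electronic energy, save where noted. The neural network potential OrbMol v2 provided the energies and structures. In the bare case, the saddle point has a barrier that comes to 20.7 kcal/mol above the separate molecules, in electronic energy. The barrier comes from one starting conformer.

Now the next kind of energy. The treatment of low modes after Grimme places each vibration's entropy between that of a harmonic oscillator and that of a free rotor, the softer the vibration the closer to the rotor, while zero-point energy and enthalpy stay harmonic. The same saddle point then has a barrier that comes to 33.9 kcal/mol above the isolated molecules, in free energy (low modes after Grimme, 298 K, 1 atm). Put as a shift, free energy instead of electronic energy lifts the barrier counted from the separated molecules by 13.2 kcal/mol.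

Next question: from where is the barrier counted? With two partners, the separate molecules are one zero; the other is the minimum that the two form as a pair. Back in electronic energy, this second zero gives a barrier that comes to 24.1 kcal/mol above the complex of the two partners, in electronic energy. As a gap between the two zeros, counting from the complex of both partners instead of the separated molecules adds 3.4 kcal/mol to the electronic barrier. The fourth number for this one saddle point is a barrier that comes to 27.1 kcal/mol above the two partners' complex, in free energy. The potential imitates ωB97M-V with def2-TZVPD.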